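Look at the reacting atoms and start with what each one carries. In the sulfide `C[S:3]C(F)(F)F`, S3 bears two carbon groups, a methyl group and a trifluoromethyl group. Those are its two bonds. What about the partner? In the peracid `Fc1ccc([C:8](=[O:1])[O:4][OH:2])cc1`, C8 stands on a benzene ring that carries a fluorine atom para to it. C8 has a double bond to O1 and a single bond to O4. O4 is bonded to O2, and O2 bears H2. Here is the whole step as drawn: `C[S:3]C(F)(F)F.Fc1ccc([C:8](=[O:1])[O:4][OH:2])cc1>>C[S@:3](C(F)(F)F)=[O:2].Fc1ccc([C:8]([OH:1])=[O:4])cc1`. The step drawn here, read from left to right, is an oxidation of a sulfide or thiophene at sulfur by a peracid.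

So which bonds change? Start at sulfur, where S3-O2 forms. O2 is the outer oxygen of the peroxy group, the one carrying H2, and it has two bonds to give up: O2-O4 breaks and O2-H2 breaks. Where does H2 end up? On O1, the oxygen drawn as the double-bonded oxygen of the peracid, and H2-O1 forms. O4, the oxygen that parts from O2, is a different atom from the one that receives H2. At C8 the two carbon-oxygen bonds trade roles: C8-O1 drops to a single bond, and O4-C8 rises to a double bond. The bonds to the methyl group, the trifluoromethyl group and the ring stay as they are.

And what is new in the products? In `C[S@@:3](=[O:2])C(F)(F)F`, S3 bears O2 through a double bond beside its two carbon groups, and a defined configuration is drawn at S3. The other product, `[O:4]=[C:8]([OH:1])c1ccc(F)cc1`, is the carboxylic acid of the same fluorinated ring, with the former H2 on O1.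

Gas phase, electronic energies, barriers from the separated molecules; the geometries come from B3LYP-D3(BJ)/def2-SVP. At M06-2X/def2-TZVP this step's barrier is 24.7 kcal/mol, at ωB97M-V/def2-TZVP 21.6 kcal/mol: a move by -3.1 kcal/mol. The 68 steps of its class computed alike show -3.1 kcal/mol in the median for that change, eight of ten between -3.6 kcal/mol and -2.9 kcal/mol: this step lies inside that span. What to allow for on a next step of this class computed alike: 0.5 kcal/mol around the barrier at M06-2X/def2-TZVP with the class's median added, as in eight of ten or more of these steps. For this step the sum is 21.6 kcal/mol and the barrier at ωB97M-V/def2-TZVP 21.6 kcal/mol: 0.0 kcal/mol apart, within the allowance; without the median added the miss is 3.1 kcal/mol; this step is itself among the 68 steps counted.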